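`[CH:7]#[N+:9][CH2-:8].C[Se][CH:6]=[CH2:3]>>C[Se][C@H:6]1[CH:7]=[N:9][CH2:8][CH2:3]1`

`[CH:7]#[N+:9][CH2-:8].N#CC[CH:6]=[CH2:3]>>N#CC[C@H:6]1[CH:7]=[N:9][CH2:8][CH2:3]1`

The pair shown is made of two reactions of a single class: each time, from left to right as drawn, a 1,3-dipolar cycloaddition of a nitrile ylide to an alkene.

The one change between the two reactions is the group on C6: a methylseleno group in the methylseleno member, a cyanomethyl group in the cyanomethyl member. The left-hand side of each member holds two molecules: the nitrile ylide, with C7 at its carbon end, N9 at its centre and C8 as its methylene end, and an alkene whose double bond joins C6 to the terminal carbon C3. The right-hand side of each member is one molecule, with a five-membered ring of four carbons and one nitrogen. In both members, C7-C6 forms and C8-C3 forms. C6-C3 drops to a single bond, and the carbon-nitrogen triple bond of the ylide is a double bond in the ring. In the methylseleno member, selenium is bonded directly to C6 on each side, on an atom whose bonds change. In the cyanomethyl member, a methylene carbon is bonded to C6 on each side, and the cyano group stands further off, on that methylene carbon.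

Two reaction energies within 1.0 kcal/mol of each other are too close to call; otherwise the more negative one is named as the lower; the four numbers rest on the structures optimised at B3LYP-D3(BJ)/def2-SVP; the reaction energies compared are electronic ones, for the gas phase; right-hand side less left-hand side, taken between the separate, relaxed molecules of the two sides: that is either member's reaction energy.

The reaction energies at B3LYP-D3(BJ)/def2-SVP are -71.8 kcal/mol (the methylseleno member) and -70.5 kcal/mol (the cyanomethyl member); the difference comes to 1.3 kcal/mol, and the lower value belongs to the methylseleno member.

Taken at ωB97M-V/def2-TZVP, the reaction energy is -77.3 kcal/mol in the methylseleno member's case and -76.2 kcal/mol in the cyanomethyl member's; the methylseleno member's reaction energy is the lower of the two, by 1.1 kcal/mol.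

Run the cyanomethyl member's reaction forwards and the methylseleno member's backwards, on paper: the energy of that exchange is the cyanomethyl member's reaction energy less the methylseleno member's.

From B3LYP-D3(BJ)/def2-SVP to ωB97M-V/def2-TZVP, -5.5 kcal/mol is the shift of the methylseleno member's reaction energy and -5.7 kcal/mol that of the cyanomethyl member's; with its sign, the difference is +1.3 kcal/mol before and +1.1 kcal/mol after the change, 0.2 kcal/mol apart.

For 328 counted pairs from 315 reactions of the class, 0.5 kcal/mol is the median size of a difference's change, 6.4 kcal/mol that of a reaction energy's shift; in eight pairs out of ten the change is 1.1 kcal/mol or less; a lower member can be named at B3LYP-D3(BJ)/def2-SVP in 225 pairs: at ωB97M-V/def2-TZVP the same member is lower in 201, the other in none, and the call is too close in 24; the pairs counted for the class include this pair.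

For a pair of the class that was not counted, the difference at ωB97M-V/def2-TZVP can be put equal to the one at B3LYP-D3(BJ)/def2-SVP, a rule that is off by 1.1 kcal/mol or less eight times out of ten; in 201 of the 225 ranked pairs the lower member stays the same; single reaction energies are shifted at least twice as much, 6.4 kcal/mol against 0.5 kcal/mol in the median; the counts compare one setting with the other and give no verdict on either level.

This pair's own difference changes by 0.2 kcal/mol between the two settings, within the rule's 1.1 kcal/mol; at B3LYP-D3(BJ)/def2-SVP as at ωB97M-V/def2-TZVP, the lower reaction energy belongs to the methylseleno member.

How often such an estimate holds was counted on some computed cases of the class; for further cases it may hold less often.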